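Bonds to keep straight in `CC(=O)[CH:4]=[N+:7]=[N-:8].CS/[CH:1]=[CH:9]/C>>CS[C@@H:1]1[C@H:4](C(C)=O)[N:7]=[N:8][C@H:9]1C`: C4-C1 and N8-C9 have to form, C4-N7 and C1-C9 each drop to a single bond, and nothing is drawn as broken outright.

Left partner, `CC(=O)[CH:4]=[N+:7]=[N-:8]`: a diazo ketone. C4 carries one hydrogen and the acetyl group, N7 is the central nitrogen with the formal plus, and N8 is the terminal nitrogen with the formal minus. The three-atom unit is C4, N7, N8, and its two ends are C4 and N8.

Right partner, `C/[CH:9]=[CH:1]/SC`: an alkene with the methylthio group on C1 and the methyl group on C9, drawn trans across C1-C9.

Now the connections. C4 bonds to C1 and N8 bonds to C9, so the two ends of the diazo unit meet the two alkene carbons and a ring closes. Walk round the product `CS[C@H:1]1[C@H:9](C)[N:8]=[N:7][C@H:4]1C(C)=O`: C1, C4, N7, N8, C9, back to C1, a five-membered ring as drawn. The methylthio group stays on C1, the acetyl group on C4, the methyl group on C9. C1 sits between C4 and C9, and C9 sits between C1 and N8.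

Bookkeeping at nitrogen: N7-N8 is drawn as a double bond on both sides, so the drawing shows no change in that bond. The formal charges on N7 and N8 are gone in the product. No hydrogen moves: C1, C4 and C9 each keep theirs, and each is a stereocentre as drawn in the product. The carbonyl of the acetyl group and the sulfur-carbon bonds are drawn unchanged.

The two new bonds form in the same step, across one saddle point. At the saddle point the reacting atoms form a ring of five atoms, and the carbonyl of the acetyl group is s-cis to the reacting C4-N7 double bond. How high is that saddle point?

Each number in a solvent rests on single points at the gas-phase geometries, in electronic energy at B3LYP-D3(BJ)/def2-SVP, and is set against the gas phase; the barrier is counted from the complex of the two partners; up to 0.5 kcal/mol counts as about the same.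

The calculation gives a barrier of 26.4 kcal/mol in the gas phase for this step.

For acetonitrile, the conductor-like model lowers the barrier by 0.7 kcal/mol; SMD lowers it by 1.2 kcal/mol.

For toluene, the conductor-like model lowers the barrier by 0.3 kcal/mol; SMD lowers it by 0.5 kcal/mol: both count as about the same as in the gas phase.

In the conductor-like model the barrier comes out about the same in acetonitrile and in toluene: 0.4 kcal/mol apart.

The charges are IAO charges.

The labelled atoms are C4, the diazo carbon with the acetyl group, N7 and N8 of the diazo unit, C1, the alkene carbon with the methylthio group, and C9, the alkene carbon with the methyl group; at them C4-C1 and N8-C9 form, and C4-N7 and C1-C9 each drop to a single bond.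

The labelled atoms bear 0.31 e less charge, whatever its sign, at the transition state than at the reactant end of the path.

Take 100 steps computed alike whose labelled atoms bear over 0.10 e less charge, signs aside, at the transition state: acetonitrile in the conductor-like model lowers the barrier in 31 of them, leaves it about the same in 35 and raises it in 34; this step is among the 31 with the lower barrier; in SMD acetonitrile lowers this step's barrier.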